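Which bonds have to be made? In `[CH:9]#[N+:5][CH2-:2].COC(=O)c1ccc([C:3]#[C:8]C)cc1>>COC(=O)c1ccc([C:3]2=[C:8](C)[CH2:2][N:5]=[CH:9]2)cc1` two new bonds appear, C9-C3 and C2-C8, and the drawing marks none as broken. The step drawn here, read from left to right, is a 1,3-dipolar cycloaddition of a nitrile ylide to an alkyne. A sceptic reads both ends of the arrow with care. C3 and C8 are the two carbons of the triple bond; C3 carries the benzene ring with the ester group, and C8 carries the methyl group. C9 is the terminal carbon of the ylide, C2 is its methylene end, and N5 stands between them. The product holds a five-membered ring.

What has to be known before anyone quotes a barrier? How high does the saddle point stand? Above what zero? Does the figure move when the method changes and the geometries stay as they are? And what does a solvent continuum do to it?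

A height needs a convention, and here the level is ωB97M-V/def2-TZVP//B3LYP-D3(BJ)/def2-SVP in the gas phase and the energies are given in electronic energy, unless something else is named; a barrier is counted from the separated molecules. For this saddle point the calculation finds a barrier in electronic energy above the separated molecules at ωB97M-V/def2-TZVP//B3LYP-D3(BJ)/def2-SVP in the gas phase that comes to 11.2 kcal/mol. Two partners can also lie together in a complex at the reactant end of the path, and that minimum is a starting point of its own. Counted that way, the same saddle point carries a barrier in electronic energy above the complex of the two partners at ωB97M-V/def2-TZVP//B3LYP-D3(BJ)/def2-SVP in the gas phase that comes to 15.2 kcal/mol.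

How far apart do the two zeros lie at the level that made the geometries? Counted from the complex of the two partners the barrier in electronic energy at B3LYP-D3(BJ)/def2-SVP in the gas phase is 5.3 kcal/mol higher than counted from the separated molecules. The depth of the complex is no sharp number here: in a double-zeta basis close partners borrow each other's basis functions, and that lowers both the complex and the transition state by a few kcal/mol against the separated molecules.

Now leave every structure where it is and change the method alone. With the saddle point and the minima on both sides kept as optimised at B3LYP-D3(BJ)/def2-SVP, the barrier in electronic energy above the separated molecules in the gas phase comes to 8.9 kcal/mol at B3LYP-D3(BJ)/def2-SVP, 7.8 kcal/mol at PBE0-D3(BJ)/def2-SVP, 8.8 kcal/mol at PBE0-D3(BJ)/def2-TZVP, 11.3 kcal/mol at ωB97X-D/def2-SVP and 11.2 kcal/mol at ωB97M-V/def2-TZVP. What does a change of method amount to against the level of the geometries? For one comparison, in electronic energy in the gas phase, the change from B3LYP-D3(BJ)/def2-SVP to PBE0-D3(BJ)/def2-TZVP//B3LYP-D3(BJ)/def2-SVP moves the barrier, counted from the separated molecules, by 0.1 kcal/mol, which counts as about the same. For another, in electronic energy in the gas phase, the change from B3LYP-D3(BJ)/def2-SVP to ωB97X-D/def2-SVP//B3LYP-D3(BJ)/def2-SVP raises the barrier, counted from the separated molecules, by 2.4 kcal/mol.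

The gas phase is one medium among several, and the continuum question is still open. Going from the gas phase to a conductor-like polarizable continuum model of acetonitrile at B3LYP-D3(BJ)/def2-SVP, in electronic energy, raises the barrier, counted from the separated molecules, by 1.4 kcal/mol, and going from the gas phase to the SMD (solvation model based on density) continuum model of acetonitrile at B3LYP-D3(BJ)/def2-SVP, in electronic energy, raises the barrier, counted from the separated molecules, by 1.4 kcal/mol. The other solvent comes next: going from the gas phase to a conductor-like polarizable continuum model of toluene at B3LYP-D3(BJ)/def2-SVP, in electronic energy, moves the barrier, counted from the separated molecules, by 0.8 kcal/mol, which counts as about the same, and going from the gas phase to the SMD (solvation model based on density) continuum model of toluene at B3LYP-D3(BJ)/def2-SVP, in electronic energy, raises the barrier, counted from the separated molecules, by 1.1 kcal/mol.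

Where does the step lead? The step ends on a reaction energy in electronic energy between the minima at the two ends of the path at B3LYP-D3(BJ)/def2-SVP in the gas phase that comes to -83.9 kcal/mol. The path closes on a reaction energy in electronic energy between the minima at the two ends of the path at ωB97M-V/def2-TZVP//B3LYP-D3(BJ)/def2-SVP in the gas phase that comes to -89.2 kcal/mol.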